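`C=C(c1ccc(C(F)(F)F)cc1)/[CH:3]=[CH:4]\[CH:1]=[CH:9]/[CH3:2]>>C=C(c1ccc(C(F)(F)F)cc1)[CH2:3]/[CH:4]=[CH:1]\[CH:9]=[CH2:2]`

`C=C(OC)/[CH:3]=[CH:4]\[CH:1]=[CH:9]/[CH3:2]>>C=C(OC)[CH2:3]/[CH:4]=[CH:1]\[CH:9]=[CH2:2]`

The two reactions drawn here belong to one class: read from left to right, each is a [1,5]-sigmatropic hydrogen shift.

One change separates the two structures: the carbon next to C3 carries a 4-(trifluoromethyl)phenyl group in the 4-(trifluoromethyl)phenyl member and a methoxy group in the methoxy member. Everything else in the two drawings is identical. Each reactant is an open chain of seven carbons with three double bonds. Reading along it: a terminal methylene, the carbon with the changed group, then C3, C4, C1, C9 and C2. C2 is a methyl carbon, and H2 is one of its hydrogens. In the reactant, C4-C3 and C9-C1 are double bonds, as is the bond from the terminal methylene to the substituted carbon.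

Bond changes, once: H2-C3 forms and H2-C2 breaks. C2-C9 rises to a double bond, C1-C4 rises to a double bond, C9-C1 drops to a single bond and C4-C3 drops to a single bond.

Where the group sits: on a carbon next to C3, the atom that takes on H2, and on no atom that gains or loses a bond itself. In the 4-(trifluoromethyl)phenyl member, a benzene ring is attached through one ring carbon, with the trifluoromethyl group para to that carbon. In the methoxy member, oxygen is the attached atom, and it bears a methyl.

Products: again seven-carbon chains with three double bonds. C2 is now a terminal methylene at the end of a diene, and C3 is a saturated carbon with two hydrogens, the former H2 among them, linking that diene to the substituted alkene.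

The kind of energy and the level stay the same throughout: electronic energy, at B3LYP-D3(BJ)/def2-SVP; two barriers that lie 1.0 kcal/mol or less apart count as too close to call; for either member a barrier is the height above the reactant at its lowest located minimum; the energies in both media rest on the geometries optimised in the gas phase.

In the gas phase the barrier is 37.9 kcal/mol for the 4-(trifluoromethyl)phenyl member and 39.2 kcal/mol for the methoxy member: the two lie 1.3 kcal/mol apart, and the 4-(trifluoromethyl)phenyl member has the lower barrier.

In a conductor-like polarizable continuum model of toluene one finds a barrier of 38.1 kcal/mol for the 4-(trifluoromethyl)phenyl member and of 39.4 kcal/mol for the methoxy member: the 4-(trifluoromethyl)phenyl member has the lower barrier, by 1.3 kcal/mol.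

Set against the gas phase, the conductor-like model of toluene moves the 4-(trifluoromethyl)phenyl member's barrier by +0.2 kcal/mol and the methoxy member's by +0.2 kcal/mol; the gap, the methoxy member's barrier less the 4-(trifluoromethyl)phenyl member's, stays at +1.3 kcal/mol: unchanged to the tenth.

Among 155 counted pairs that 114 reactions of the class form, by size, the median move is 0.2 kcal/mol for a barrier and 0.1 kcal/mol for a gap, and eight gaps of ten move by 0.3 kcal/mol or less; where the gap is called in the gas phase, in 61 pairs, the order holds in the conductor-like model of toluene in 59, turns in none and is too close to call in 2; this pair is one of those counted.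

When a further pair of the class is taken up, take the gap in the gas phase as the estimate of the gap in the conductor-like model of toluene, usually to within 0.3 kcal/mol; the barriers themselves move at least twice as far: 0.2 kcal/mol in the median against 0.1 kcal/mol; these numbers leave aside how near the continuum model comes to the truth.

With 0.0 kcal/mol, the move of this pair's gap lies within the allowance of 0.3 kcal/mol; and the order stands: the lower barrier is the 4-(trifluoromethyl)phenyl member's in the gas phase and in the conductor-like model of toluene.

How often such an estimate holds was counted on some computed cases of the class; for further cases it may hold less often.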